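At first sight of `c1c(cc2c(c1)cccc2)/C=C/c1cc(cc(c1[C@@:7](OC)([O-:6])[NH+:2]1CCCC1)O)C.c1cc[c:3]([nH:4]c1)=[O:9]>>[C@:7]([OH:6])(c1c(cc(cc1O)C)/C=C/c1ccc2ccccc2c1)([N:2]1CCCC1)OC.[OH:9][c:3]1[n:4]cccc1`, the forecaster thought of the pyridone as a bifunctional shuttle.

What stands on the page? In the substrate C7 carries a methoxy group, an aryl ring, the negatively charged oxygen O6 and the positively charged nitrogen N2, and H2 sits on N2. The saturated nitrogen ring of the substrate has five members. The aryl ring also bears a hydroxyl group, a methyl group and an alkene arm that ends in a naphthalene ring, and none of these atoms is labelled as reacting. The pyridone is a six-membered ring with H4 on N4 and the oxygen O9 on C3. Two bonds form, O6-H4 and H2-O9, and two break, N2-H2 and N4-H4. In the products O6 bears the former H4, O9 bears the former H2, and neither nitrogen carries a hydrogen. The step is a proton relay via 2-pyridone which converts a zwitterionic tetrahedral adduct into the neutral one.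

How high should the barrier be? The forecaster reasoned that the charge-separated adduct would be very high in energy. Its two charged centres, both bonded to C7, should be eased only by contacts from the pyridone. It argued that neutralising both charges should be strongly downhill, and that this should hold the barrier down. It assumed that both protons would sit in short, strong contacts in the reactant, so that the heavy atoms would need little reorganisation. It judged that the cost would come mostly from shifting the two protons and slightly compressing the ring.

Which proton should be further on at the transition state? The forecaster reasoned that the alkoxide would be by far the strongest base present. It also thought the N4-H4 bond of the pyridone fairly acidic. H4 should therefore be the proton further on, with N4-H4 well stretched at the transition state. O9 was thought to be only a weak base until the ring had lost H4. H2 should therefore be the proton less far on, with N2-H2 only moderately stretched at the saddle point.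

A neural network potential named OrbMol v2 produced the coordinates and energies. Barriers start from the path's first minimum, in gas-phase electronic energy; at the start of the path the molecules lie together as one complex.

What is the energy of the step? The balance between the two sides comes to a -2.3 kcal/mol reaction energy, between the minima at either end, where the products remain together as one complex. For the height of the saddle point, the computation returns a 3.7 kcal/mol barrier. The blind forecast of 3.0 kcal/mol for the barrier ended up 0.7 kcal/mol too low. The start is one located arrangement of the partners, in one conformer, which need not be the lowest.

What of the proton on the pyridone? The computed structures have N4-H4 at 1.05 Å at the reactant end and N4-H4 measuring 1.33 Å at the saddle point. The guess of 1.35 Å for N4-H4 lay 0.02 Å too long.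

Where does that proton stand relative to O6? The same structures give O6-H4 at 1.16 Å at the transition state and O6-H4 measuring 0.99 Å at the path's product end.

And the other proton, seen from O9? Here the calculation yields H2-O9 at 1.53 Å in the transition state and H2-O9 measuring 1.00 Å in the path's last minimum.

How far have the bonds changed at the saddle point? Bond orders are Wiberg's, from GFN2-xTB. Around H4, the transition state has a bond order of 0.49 for O6-H4 at the transition state and a bond order of 0.37 for N4-H4. Around H2, the same structure has a bond order of 0.72 for N2-H2 and a bond order of 0.16 for H2-O9. Among the bonds between heavy atoms, the computed saddle point has a bond order of 1.15 for C7-O6, a bond order of 0.80 for C7-N2 and a bond order of 1.40 for O9-C3.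

One length is left to settle, the bond from N2 to its proton. The optimised structures show N2-H2 measuring 1.04 Å at the path's start and N2-H2 measuring 1.09 Å at the saddle. The forecast of 1.20 Å for N2-H2 turned out 0.11 Å too long. The potential stands in for ωB97M-V/def2-TZVPD. To agree with DFT on steps of this kind, the energy of the saddle point was lowered by three tenths of a kcal/mol. The electronic energies include no zero-point energy, while a hydrogen moves in this step.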